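Study note on one step: the ring of atoms in which the bonds change has four members at the saddle point, in the reaction `[H]/[N:7]=[C:6](\C)C=C.C[NH:9][CH3:5]>>C=C[C:6](C)([NH:7][CH3:5])[NH:9]C`. What changes in this step is this: two carbon-nitrogen bonds form, a carbon-nitrogen bond breaks and a carbon-nitrogen double bond becomes a single bond; the class of this step holds steps that start from two molecules, taken from a public data set and computed anew, that share one pattern of such changes with it. Of a structure only the changing bonds, and which of them have an atom in common, decide on membership; 10 non-hydrogen atoms is the largest member's size. The four reacting atoms, in ring order, are C6, N7, C5 and N9, carbon and nitrogen in turn, and each side of that ring is a bond that changes. The partner on the left of the dot is an imine: C6, its imine carbon, bears a methyl group and a vinyl group, and N7 bears one hydrogen beside its double bond to C6. The partner on the right is dimethylamine: N9 bears one hydrogen and two methyl groups, and C5 is the carbon of one of those methyl groups. Both molecules are neutral as drawn. N9-C6 forms, which ties the amine nitrogen to the imine carbon. C5-N7 forms, which gives the imine nitrogen that methyl group. C5-N9 breaks, which takes the same methyl group off N9. C6-N7 drops to a single bond. In the product, C6 bears N7 and N9, each by a single bond, along with its methyl and vinyl groups; N7 bears a hydrogen and the methyl group of C5, and N9 bears a hydrogen and the other methyl group. One level throughout, B3LYP-D3(BJ)/def2-SVP, geometries and harmonic frequencies included; 298.15 K, ideal gases at 1 atm each; in this class two molecules meet at the saddle point; each barrier is taken from the separated molecules. A Gibbs free energy of activation adds to the electronic barrier the changes in zero-point energy, thermal enthalpy and, times minus the temperature, entropy. The electronic barrier of this step, 73.7 kcal/mol, becomes 85.9 kcal/mol in free energy: the correction amounts to +12.2 kcal/mol. +13.0 kcal/mol is the entropy term by itself: where two molecules moved and turned freely, one unit does so at the saddle point, and the rest has become vibration. Four in five of 102 counted steps of the class show a correction from +12.0 kcal/mol to +15.1 kcal/mol, median +13.9 kcal/mol; this step's correction lies inside that range. For a further step of the class: its electronic barrier plus 13.9 kcal/mol, margin 1.9 kcal/mol: enough in at least four of five counted steps. Checked on this step itself: 87.6 kcal/mol from the rule, 85.9 kcal/mol from the calculation, a distance of 1.7 kcal/mol, inside the margin.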